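`C=C/[CH:5]=[CH:3]\[CH:2]=[CH:8]/[CH2:4]C1CCC1>>C=C[CH2:5]/[CH:3]=[CH:2]\[CH:8]=[CH:4]\C1CCC1`

`C=C/[CH:5]=[CH:3]\[CH:2]=[CH:8]/[CH2:4]NC(C)=O>>C=C[CH2:5]/[CH:3]=[CH:2]\[CH:8]=[CH:4]\NC(C)=O`

The two reactions drawn here belong to one class: read from left to right, each is a [1,5]-sigmatropic hydrogen shift.

What stays the same in both reactions is the carbon chain and the work done on it. Each starting material is an open-chain triene: a vinyl group on C5, a double bond between C5 and C3, a single bond from C3 to C2, a double bond between C2 and C8, and then C4, a saturated carbon joined to C8. C4 holds two hydrogens, one of them H4, plus one group.

In both reactions, the H4-C4 bond breaks and the H4-C5 bond forms. In the same step, C3-C5 drops to a single bond, C2-C3 rises to a double bond, C8-C2 drops to a single bond and C4-C8 rises to a double bond.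

The one thing that differs is the group on C4, the carbon that loses its bond to H4. In the cyclobutyl member it is a four-membered carbon ring, joined to C4 through one ring carbon. In the acetamido member it is an amide nitrogen joined to C4, and that nitrogen carries one hydrogen and an acetyl group.

Each product has C5 as a saturated carbon with two hydrogens, one of them the former H4, and it still holds the vinyl group. Next to C5 lies a conjugated diene, with double bonds at C2-C3 and C4-C8 and the member's group on C4.

The two barriers have the same kind of zero: the reactant at its lowest located minimum; every barrier below is computed at B3LYP-D3(BJ)/def2-SVP in the gas phase; two barriers that lie 1.0 kcal/mol or less apart count as too close to call; one set of geometries, from B3LYP-D3(BJ)/def2-SVP, serves both kinds of energy, and the harmonic frequencies come from there too; a zero-point-corrected energy holds the electronic energy and the zero-point energy of the harmonic vibrations.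

In electronic energy the calculation gives 39.7 kcal/mol for the cyclobutyl member and 35.6 kcal/mol for the acetamido member; the gap is 4.1 kcal/mol, and the lower barrier is the acetamido member's.

In the zero-point-corrected energy, the cyclobutyl member has a barrier of 36.2 kcal/mol and the acetamido member one of 32.4 kcal/mol; the acetamido member's is the lower by 3.8 kcal/mol.

With the change of the kind of energy the cyclobutyl member's barrier moves by -3.5 kcal/mol and the acetamido member's by -3.2 kcal/mol; the gap, the acetamido member's barrier less the cyclobutyl member's, goes from -4.1 kcal/mol to -3.8 kcal/mol: a move of 0.3 kcal/mol.

Across 243 counted pairs of 139 reactions in this class, barriers move by 3.2 kcal/mol in the median, gaps by 0.1 kcal/mol, each taken without its sign; in eight of ten pairs the gap moves by 0.2 kcal/mol at most; taken over the 113 pairs whose gap is called in electronic energy: the same order in the zero-point-corrected energy in 110, the other order in none, too close to call in 3; this pair is among those counted.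

Where a further pair of the class comes in, carry the gap over from electronic energy to the zero-point-corrected energy unchanged and allow 0.2 kcal/mol, which covers eight cases of ten; the barriers themselves move at least twice as far: 3.2 kcal/mol in the median against 0.1 kcal/mol; these numbers are on the change of the kind of energy alone, not on how true the harmonic treatment is.

Worked on this pair: a move of 0.3 kcal/mol, beyond the allowance of 0.2 kcal/mol; the acetamido member has the lower barrier in electronic energy and in the zero-point-corrected energy alike: the order holds.

How often such an estimate holds was counted on some computed cases of the class; for further cases it may hold less often.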